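What has to be known before any energy is named? Start with the drawing: `COC(=O)[C:2](S(C)(=O)=O)=[N+:6]=[N-:8].[CH:1]#[CH:3]>>COC(=O)[C@:2]1(S(C)(=O)=O)[N:6]=[N:8][CH:3]=[CH:1]1`. C2 carries the methyl ester group and the methylsulfonyl group, and it is also the carbon of the diazo unit, bonded to N6, with N8 at the end of the chain. C1 and C3 are the two carbons of acetylene, and each bears one hydrogen and nothing else.

As drawn, from left to right, this step is a 1,3-dipolar cycloaddition of a diazo compound to an alkyne.

What has to change? C2-C1 forms and N8-C3 forms. C2-N6 drops to a single bond. C1-C3 is drawn triple on the left and double on the right. At the saddle point, the reacting atoms form a ring of five atoms, and the carbonyl group on C2 is s-trans.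

Which structures do the energies stand on? The saddle point and the minima on both sides were optimised at B3LYP-D3(BJ)/def2-SVP in the gas phase, and each further level is a single point on those structures. That leaves open questions. How high is the barrier? What is the reaction energy? And how far do these numbers differ from level to level?

For the energies, what follows is electronic energy at B3LYP-D3(BJ)/def2-SVP in the gas phase, with each barrier counted from the separated molecules, wherever nothing else is named. On its own structures, the step has a 15.5 kcal/mol barrier in electronic energy above the separated molecules at B3LYP-D3(BJ)/def2-SVP in the gas phase. For the whole step, the calculation yields a -51.0 kcal/mol reaction energy in electronic energy between the separate, relaxed molecules of the two sides at B3LYP-D3(BJ)/def2-SVP in the gas phase.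

What does a change of basis set alone do? The single point at B3LYP-D3(BJ)/6-31G(d) brings a 14.0 kcal/mol barrier in electronic energy above the separated molecules at B3LYP-D3(BJ)/6-31G(d)//B3LYP-D3(BJ)/def2-SVP in the gas phase. In electronic energy in the gas phase, the change from B3LYP-D3(BJ)/def2-SVP to B3LYP-D3(BJ)/6-31G(d)//B3LYP-D3(BJ)/def2-SVP lowers the barrier, counted from the separated molecules, by 1.5 kcal/mol. The same single point assigns the step a -53.2 kcal/mol reaction energy in electronic energy between the separate, relaxed molecules of the two sides at B3LYP-D3(BJ)/6-31G(d)//B3LYP-D3(BJ)/def2-SVP in the gas phase.

One level is still untested, and it has another functional on that same basis set: what does M06-2X/6-31G(d) report? Its single point brings an 18.6 kcal/mol barrier in electronic energy above the separated molecules at M06-2X/6-31G(d)//B3LYP-D3(BJ)/def2-SVP in the gas phase. For the whole step, it yields a -53.1 kcal/mol reaction energy in electronic energy between the separate, relaxed molecules of the two sides at M06-2X/6-31G(d)//B3LYP-D3(BJ)/def2-SVP in the gas phase. Set against the geometry's own level, in electronic energy in the gas phase, the change from B3LYP-D3(BJ)/def2-SVP to M06-2X/6-31G(d)//B3LYP-D3(BJ)/def2-SVP raises the barrier, counted from the separated molecules, by 3.1 kcal/mol.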